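`C[c:1]1[cH:5][cH:7]c(=O)o[cH:4]1.c1coc([C:3]#[CH:6])c1>>C[C:1]1=[CH:5][C@@H:7]2C(=O)O[C@H:4]1[C:3](c1ccco1)=[CH:6]2`

`C[c:1]1[cH:5][cH:7]c(=O)o[cH:4]1.CC(C)(C)[C:3]#[CH:6]>>CC(C)(C)[C:3]1=[CH:6][C@@H:7]2C(=O)O[C@H:4]1[C:1](C)=[CH:5]2`

Taken from left to right as drawn, the one reaction is a Diels-Alder reaction of a 2-pyrone with an alkyne and so is the other.

The single change between the two structures is the group on C3: a furan ring joined through the carbon next to its oxygen in the 2-furyl member, a tert-butyl group in the tert-butyl member. On the left-hand side of each reaction stand two separate molecules: the pyrone, with its methyl group on C1, and a terminal alkyne, with C3 triply bonded to C6 and a hydrogen on C6. On the right-hand side stands one bridged molecule. Its new bonds, the same in both members, are C7-C6 and C4-C3, and they close a carbon ring through C1, C5, C7, C6, C3 and C4. The carbonyl carbon and the ring oxygen of the pyrone now span C7 and C4 as a lactone bridge. No link between two atoms is gone altogether; what is gone is multiple bonding. C7-C5 drops to a single bond, C1-C4 drops to a single bond, C5-C1 rises to a double bond, and the triple bond C6-C3 drops to a double bond. The changed group sits directly on C3, an atom whose bonds change: on the left-hand side at one end of the triple bond, on the right-hand side on the double-bond carbon that holds the new bond to C4.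

Two reaction energies within 1.0 kcal/mol of each other are too close to call; otherwise the more negative one is named as the lower; either member's reaction energy is a difference between the separate, relaxed molecules of the two sides: right-hand side less left-hand side; the level B3LYP-D3(BJ)/def2-SVP and electronic energy are common to the four reaction energies; the structures of reactants and products were optimised once, in the gas phase, and both media use them.

In the gas phase the 2-furyl member shows a reaction energy of -41.7 kcal/mol, the tert-butyl member one of -39.0 kcal/mol, so that the 2-furyl member lies 2.7 kcal/mol lower.

The 2-furyl member has a reaction energy of -39.8 kcal/mol in a conductor-like polarizable continuum model of acetonitrile, the tert-butyl member one of -37.1 kcal/mol: the 2-furyl member is lower in reaction energy by 2.7 kcal/mol.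

The tert-butyl member's reaction energy less the 2-furyl member's equals the energy of an exchange on paper, in which the tert-butyl member's reaction runs forwards and the 2-furyl member's backwards.

As the medium changes, the 2-furyl member's reaction energy shifts by +1.9 kcal/mol, the tert-butyl member's by +1.9 kcal/mol; the difference is +2.7 kcal/mol both times: unchanged to the tenth.

In this class, where 533 pairs of 315 reactions are counted, 0.5 kcal/mol is the median size of a difference's change, 2.0 kcal/mol that of a reaction energy's shift; in eight pairs out of ten the change is 0.9 kcal/mol or less; a lower member is named in the gas phase in 414 pairs; in the conductor-like model of acetonitrile that member stays lower in 383, gives way in none, and the call is too close in 31; this pair is part of that count.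

Looking ahead to the next pair of this class, take the difference in the conductor-like model of acetonitrile to be its value in the gas phase: within 0.9 kcal/mol of that value eight times out of ten; the ranking is kept in 383 of 414 ranked pairs; one reaction energy alone shifts by 2.0 kcal/mol in the median, at least double the 0.5 kcal/mol of a difference; what is measured is the change of medium, not the error of the continuum model.

The rule holds exactly here: the difference is the same to the tenth at both settings; in the gas phase as in the conductor-like model of acetonitrile, the lower reaction energy belongs to the 2-furyl member.

How often such an estimate holds was counted on some computed cases of the class; for further cases it may hold less often.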